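What sits on the reacting atoms? The diene `Br/[CH:8]=[CH:1]/[CH:5]=[CH2:2]` carries a bromine on its terminal carbon C8, and its other end, C2, is a bare methylene. The dienophile `CC(=O)/[CH:7]=[CH:6]/C(F)(F)F` has an acetyl group on C7 and a trifluoromethyl group on C6.

Which bonds can form? Two new bonds must close a ring of six atoms, and the ends of the diene can meet the carbons of the dienophile in two ways. In the ortho pairing C2-C6 and C8-C7 form, as drawn for the exo ortho path in `Br/[CH:8]=[CH:1]/[CH:5]=[CH2:2].CC(=O)/[CH:7]=[CH:6]/C(F)(F)F>>CC(=O)[C@@H:7]1[C@@H:8](Br)[CH:1]=[CH:5][CH2:2][C@H:6]1C(F)(F)F`. In the meta pairing C2-C7 and C8-C6 form. Each pairing comes in an exo and an endo version: the acetyl group points towards the two inner carbons of the diene in endo, and away from them in exo. That gives four paths from one pair of molecules: exo ortho, exo meta, endo ortho and endo meta.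

What would one expect from the structures? The forecaster reasoned that the bromine lone pair would push electron density toward C2 and make it the more nucleophilic end. It reasoned that the carbonyl and the trifluoromethyl group would pull density most strongly from C6. The forecaster expected that C2 would therefore pair with C6 and C8 with C7. The forecaster argued that the meta pairing would also force the bromine and the trifluoromethyl group together at the new bond. The forecaster thought that the acetyl group on the endo paths would gain from an attraction to the pi system of the diene. It judged that the exo paths would pay more for bringing the trifluoromethyl group inward than they would gain. The forecaster judged that the regiochemical penalty would be larger than the endo-exo difference. The forecaster expected that endo would lie below exo within each pairing and that both ortho paths would come before both meta paths.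

For the barriers, barriers are counted from the separated molecules; unless something else is named they are given in electronic energy, in the gas phase, at ωB97M-V/def2-TZVP//B3LYP-D3(BJ)/def2-SVP. The blind forecast that the barriers would rise in the order the endo ortho path, the exo ortho path, the endo meta path and the exo meta path holds as far as the calculation tells them apart: in rising order of the barrier in electronic energy above the separated molecules at ωB97M-V/def2-TZVP//B3LYP-D3(BJ)/def2-SVP in the gas phase: the endo ortho path, 13.0 kcal/mol, and the exo ortho path, 13.3 kcal/mol, about the same; the endo meta path, 16.0 kcal/mol, and the exo meta path, 16.0 kcal/mol, about the same.

What separates the two ortho paths? The barrier in electronic energy above the separated molecules at ωB97M-V/def2-TZVP//B3LYP-D3(BJ)/def2-SVP in the gas phase of the endo ortho path and that of the exo ortho path lie 0.3 kcal/mol apart, which counts as about the same, and the endo ortho path and the exo ortho path lie too close to name a winner.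

How do the two pairings stand against each other? The barrier in electronic energy above the separated molecules at ωB97M-V/def2-TZVP//B3LYP-D3(BJ)/def2-SVP in the gas phase of the endo meta path lies 3.0 kcal/mol above that of the endo ortho path. On the exo side of the comparison, the barrier in electronic energy above the separated molecules at ωB97M-V/def2-TZVP//B3LYP-D3(BJ)/def2-SVP in the gas phase of the endo ortho path lies 3.0 kcal/mol below that of the exo meta path. The four paths show a range of 3.0 kcal/mol between the lowest and the highest value of the barrier in electronic energy above the separated molecules at ωB97M-V/def2-TZVP//B3LYP-D3(BJ)/def2-SVP in the gas phase in the series.

How far have the new bonds come at each saddle point? Bond orders are Wiberg bond orders in the IAO basis, at B3LYP-D3(BJ)/def2-SVP. For the exo ortho path the bonds to read are C2-C6 and C8-C7: C2-C6 stands at 44% of its change in bond order at the transition state of the exo ortho path, and C8-C7 stands at 24% of its change in bond order. Its endo partner has the same two bonds: C2-C6 stands at 45% of its change in bond order at the transition state of the endo ortho path, and C8-C7 stands at 23% of its change in bond order. Set side by side, at the transition state of the exo ortho path, C8-C7 is less advanced than C2-C6, and at the transition state of the endo ortho path, C2-C6 is further along than C8-C7.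

The meta paths have C2-C7 and C8-C6 to read: C2-C7 stands at 31% of its change in bond order at the transition state of the exo meta path, and C8-C6 stands at 39% of its change in bond order. The endo version reads C2-C7 stands at 32% of its change in bond order at the transition state of the endo meta path, and C8-C6 stands at 37% of its change in bond order.

How evenly does each path build its two bonds? In rising order of the synchronicity at the transition state: the endo ortho path, 0.68, and the exo ortho path, 0.71, about the same; the exo meta path, 0.89, and the endo meta path, 0.92, about the same.

Where do the saddle points stand along the path? The transition state is early in all four paths.

What lies at the far end? Each path ends in its own product, the exo ortho one being `CC(=O)[C@H]1[C@H](C(F)(F)F)CC=C[C@@H]1Br`. In rising order of the reaction energy in electronic energy between the separate, relaxed molecules of the two sides at ωB97M-V/def2-TZVP//B3LYP-D3(BJ)/def2-SVP in the gas phase: the exo ortho path, -51.5 kcal/mol; the endo meta path, -48.3 kcal/mol, and the exo meta path, -48.1 kcal/mol, and the endo ortho path, -47.5 kcal/mol, about the same.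

A second set of barriers remains. The ortho pair has a 5.3 kcal/mol barrier in electronic energy above the separated molecules at B3LYP-D3(BJ)/def2-SVP in the gas phase on the exo ortho path and a 5.1 kcal/mol barrier in electronic energy above the separated molecules at B3LYP-D3(BJ)/def2-SVP in the gas phase on the endo ortho path. The meta pair has an 8.8 kcal/mol barrier in electronic energy above the separated molecules at B3LYP-D3(BJ)/def2-SVP in the gas phase on the exo meta path and an 8.7 kcal/mol barrier in electronic energy above the separated molecules at B3LYP-D3(BJ)/def2-SVP in the gas phase on the endo meta path.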